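Take the bonds that have to be made and broken in `c1ccc(/[N:6]=[CH:4]/[CH:5]=[CH:2]\[CH3:1])cc1>>c1ccc([NH:6]/[CH:4]=[CH:5]\[CH:2]=[CH2:1])cc1`: H1-N6 forms and H1-C1 breaks.

As drawn, from left to right, this step is a [1,5] sigmatropic shift of hydrogen from a methyl group, cis to the imine carbon and facing the lone pair of nitrogen, to the nitrogen of a 1-azadiene, giving a dienamine.

What do you have on the left? You have an open chain of five heavy atoms, N6, C4, C5, C2 and C1, with a phenyl ring on N6. N6 carries that ring and a lone pair, has no hydrogen, and is joined to C4 by a double bond. C4 bears one hydrogen and is joined to C5 by a single bond. C5 and C2 each bear one hydrogen and share a double bond. C2 is joined to C1 by a single bond, and C1 is the methyl carbon, with three hydrogens, one of them H1. Where does H1 travel? It leaves C1 at one end of the chain and arrives at N6 at the other end. What is new on the right? C1-C2 rises to a double bond, C5-C4 rises to a double bond, and C2-C5 and C4-N6 each drop to a single bond. C1 is now a methylene end with two hydrogens, and N6 bears the former H1, the phenyl ring and C4, all through single bonds.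

The two barriers told here count from the reactant at its lowest located minimum; in this class one molecule passes through the saddle point; all at B3LYP-D3(BJ)/def2-SVP, geometries and harmonic frequencies too, as an ideal gas at 298.15 K and 1 atm. To the electronic barrier are added the changes in zero-point energy and thermal enthalpy and the entropy term, which is minus the temperature times the change in entropy. On this step a correction of -1.4 kcal/mol links the electronic barrier, 25.1 kcal/mol, to the barrier in free energy, 23.7 kcal/mol. The median of the corrections over 193 counted steps of this class is -1.8 kcal/mol; between -2.2 kcal/mol and -1.2 kcal/mol lie four of five; the step told here lies inside that range. The rule to carry over: electronic barrier less 1.8 kcal/mol gives the barrier in free energy, within 0.6 kcal/mol for at least four in five counted steps. Checked on this step itself: 23.3 kcal/mol from the rule, 23.7 kcal/mol from the calculation, a distance of 0.4 kcal/mol, inside the margin.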